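The forecaster thought of one ring closing across a triple bond on seeing `N#Cc1ccc([N:9]=[N+:4]=[N-:7])cc1.c1cc([C:8]#[CH:2])co1>>N#Cc1ccc(-[n:9]2[n:4][n:7][cH:2][c:8]2-c2ccoc2)cc1`.

The step drawn here, read from left to right, is a 1,3-dipolar cycloaddition of an azide to an alkyne.

Partner A is `N#Cc1ccc([N:9]=[N+:4]=[N-:7])cc1`, which bears N4, N7 and N9, and partner B is `[CH:2]#[C:8]c1ccoc1`, which bears C2 and C8.

The azide is a chain of three nitrogens: N9 sits on the benzene ring, N4 stands in the middle with the formal plus charge, and N7 stands at the end with the formal minus charge. The cyano group sits opposite N9 on the benzene ring. In partner B, the triple bond joins C8, which carries the furan ring, to C2, which carries a hydrogen. Two bonds form, N9-C8 and N7-C2. The product has a five-membered ring with three nitrogens in a row, and the benzene ring and the furan ring end up on neighbouring ring atoms.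

The forecaster reasoned that the cyano group would draw electron density out of the azide and make it a better acceptor. It reasoned that the furan ring would lend the alkyne a mild donor character. These two effects should shave a little from the barrier. The forecaster argued that the azide would have to bend and the alkyne distort before the ring could close, and that this would keep the climb demanding. The two rings would become neighbours, and the forecaster reasoned that this would add somewhat to the barrier and stretch the N9-C8 contact. The forecaster concluded with one figure for the barrier. The forecaster expected the terminal nitrogen N7 and the terminal carbon C2 to make the closer contact at the saddle point, and it expected a longer contact for N9-C8 between the two substituted atoms. The forecaster pictured considerable bending at the azide and the alkyne. It expected the transition state to lie roughly midway along the path.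

Now to the molecules as the calculation leaves them. The path has a single stage, and the saddle point on it has a single imaginary frequency of 417i cm-1.

Start with the contact between the two substituted atoms, where the optimised structure has N9-C8 measuring 2.35 Å at the transition state. The forecast of 2.35 Å for N9-C8 is exactly the calculated value and counts as a hit.

At the terminal atoms, the computed contact is N7-C2 measuring 2.05 Å. The forecast of 2.15 Å for N7-C2 is 0.10 Å longer than the calculated value and counts as a hit.

The finished ring has N9-C8 measuring 1.37 Å at the product end of the path and N7-C2 measuring 1.36 Å.

Energies come next, and one convention covers them: unless the sentence names something else, read every energy as electronic energy at ωB97M-V/def2-TZVP on geometries from B3LYP-D3(BJ)/def2-SVP in the gas phase and every barrier as measured from the separated molecules.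

The price of reaching the saddle point starts with reshaping the two partners. The electronic distortion energy of partner A at B3LYP-D3(BJ)/def2-SVP in the gas phase, 20.4 kcal/mol, is larger than that of partner B, 7.6 kcal/mol. The full ledger at that level runs like this: the 20.4 kcal/mol of electronic energy to distort partner A, the 7.6 kcal/mol of electronic energy to distort partner B and the electronic interaction energy of -15.9 kcal/mol between them add up to the barrier of 12.1 kcal/mol in electronic energy above the separated molecules at B3LYP-D3(BJ)/def2-SVP in the gas phase.

For the whole climb, the calculation gives an 18.6 kcal/mol barrier in electronic energy above the separated molecules at ωB97M-V/def2-TZVP//B3LYP-D3(BJ)/def2-SVP in the gas phase. The blind forecast of 25.0 kcal/mol for the barrier in electronic energy above the separated molecules at ωB97M-V/def2-TZVP//B3LYP-D3(BJ)/def2-SVP in the gas phase lies 6.4 kcal/mol over the calculated value.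

Over the whole step, the two sides differ by a -70.1 kcal/mol reaction energy in electronic energy between the separate, relaxed molecules of the two sides at ωB97M-V/def2-TZVP//B3LYP-D3(BJ)/def2-SVP in the gas phase.

What has happened to the electrons and the bonds at the saddle point? For that question, bond orders are Wiberg bond orders in the IAO basis and charges are IAO charges, at B3LYP-D3(BJ)/def2-SVP.

Charge passes between the partners: partner B has given up 0.08 e of charge at the transition state, and partner A has taken up 0.08 e of charge at the transition state.

The two new bonds stand at a bond order of 0.20 for N9-C8 at the transition state and a bond order of 0.37 for N7-C2. Inside the azide and the alkyne, the calculation has a bond order of 2.10 for N4-N7 and a bond order of 2.47 for C8-C2.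

Set against the finished ring, N9-C8 has covered 17% of the way to its product bond order, and N7-C2 has covered 27% of the way to its product bond order. The two forming bonds have made 22% of their change in bond order on average.

The blind forecast that the transition state would be central does not hold: the saddle point is early.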